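`C/[N+:10]([CH2-:8])=[CH:7]/[C:4](C)=[O:2].Br[C:9]#[CH:5]`

Note to self on what stays put in both reactions: the partner `C/[N+:10]([CH2-:8])=[CH:7]/[C:4](C)=[O:2]` is the same molecule, with the methylene end C8, then N10, then C7, and a carbonyl group hanging on C7. The other partner is an alkyne in both cases, C9 triple-bonded to C5, with a hydrogen on C5. The bromo reaction as drawn: `C/[N+:10]([CH2-:8])=[CH:7]/[C:4](C)=[O:2].Br[C:9]#[CH:5]>>C[N:10]1[CH2:8][CH:5]=[C:9](Br)[C@H:7]1[C:4](C)=[O:2]`. The trifluoromethyl reaction is the same drawing with one group swapped. Two bonds form, C7-C9 and C8-C5, C7-N10 drops from double to single, and C9-C5 ends up drawn double. The product `CC(=O)[C@@H]1C(Br)=CCN1C` has a five-membered ring.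

The one change is the group on C9: bromo in `[CH:5]#[C:9]Br`, trifluoromethyl in `[CH:5]#[C:9]C(F)(F)F`. It sits directly on an atom that gains a bond, C7-C9 being the new bond there.

Open questions. What does the swap do to the barrier? What happens at C7-C9, right beside the group, and what at C8-C5, on the other end of the alkyne? How evenly do the two new bonds come in? Where does each reaction end up?

Barrier to begin with. Here the level is ωB97M-V/def2-TZVP//B3LYP-D3(BJ)/def2-SVP in the gas phase, energies are told in electronic energy and a barrier is measured from the separated molecules, save where something else is named. Going from the trifluoromethyl member to the bromo member raises the barrier in electronic energy above the separated molecules at ωB97M-V/def2-TZVP//B3LYP-D3(BJ)/def2-SVP in the gas phase by 5.0 kcal/mol, from 0.2 kcal/mol to 5.2 kcal/mol.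

Now the transition states. Start from C7-C9, the bond on the carbon that bears the group, and hold it against C8-C5 within each member. C7-C9 at the transition state of the bromo member, 2.53 Å, is longer than C8-C5, 2.43 Å. Same pair of bonds across the swap: C7-C9 at the transition state of the trifluoromethyl member, 2.53 Å, is longer than C8-C5, 2.40 Å.

How far have the bonds come, and how evenly? By bond order is meant the Wiberg bond order in the IAO basis, at B3LYP-D3(BJ)/def2-SVP. The two members are about the same in the C7-C9 distance, the mean share of their change in bond order that the two forming bonds have made and the synchronicity, all at the transition state. Taking the two new bonds of one member, at the transition state of the bromo member, C8-C5 and C7-C9 are about equally far along. As for where the saddle point sits on the path, the transition state is early in both members.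

Where does each reaction end up? The reaction energy in electronic energy between the separate, relaxed molecules of the two sides at ωB97M-V/def2-TZVP//B3LYP-D3(BJ)/def2-SVP in the gas phase for the trifluoromethyl member, -78.0 kcal/mol, and that for the bromo member, -77.7 kcal/mol, are about the same.

Last, the barriers at the geometry's own level: the barrier in electronic energy above the separated molecules at B3LYP-D3(BJ)/def2-SVP in the gas phase for the bromo member, 1.5 kcal/mol, is higher than that for the trifluoromethyl member, -3.8 kcal/mol.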